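Let us start at the reactant end of the path, with `[H]/[O+:9]=[C-:5]/[C:4]1(C)N(O)C=[N:3]1` on the board and every bond still as drawn. We have a four-membered ring, and C4 is one of its corners. C4 carries a methyl group, and inside the ring it is bonded on one side to N3 and on the other to the nitrogen that bears a hydroxyl group. Outside the ring, C4 holds C5, and C5 is drawn with a negative formal charge next to O9, which is drawn positive and carries a hydrogen.

Now the product, `C[c:4]1n(O)c[n:3][c:5]1[OH:9]`. This is a five-membered ring, and C5 has become a member of it, sitting between C4 and N3. So the bookkeeping is short. C5-N3 forms. C4-N3 breaks. N3 moves from one carbon to the neighbouring one, and the reacting atoms C4, C5 and N3 make up a ring of three atoms at the transition state. In the drawings the bond from C5 to O9 drops to a single bond, while C5-C4 gains double-bond character.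

What do we want to know as we walk along? Where on the path does the transition state lie? How high is it? And at which points do the two bonds to N3 change?

We write our conventions on the board once: the bond orders are of Wiberg's kind, in the IAO basis, and what follows is electronic energy at B3LYP-D3(BJ)/def2-SVP in the gas phase wherever nothing else is named, with each barrier counted from the minimum at the reactant end of the path.

We look at the triangle at the very start of the stretch, at the two distances from N3. In the calculation, 1% into the stretch of the path in which the bonds change, the electronic energy at B3LYP-D3(BJ)/def2-SVP in the gas phase stands at 6.8 kcal/mol above the minimum at the reactant end of the path; C5-N3 is 2.17 Å long (bond order 0.11), C4-N3 is 1.53 Å long (0.91).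

Next we look for the top of the path. As for its place, the transition state lies at 40% of the stretch of the path in which the bonds change, and judged by how far the bond changes have come, the transition state is early. What does the triangle look like there? The computed path has this: 40% into the stretch of the path in which the bonds change, the electronic energy at B3LYP-D3(BJ)/def2-SVP in the gas phase stands at 22.1 kcal/mol above the minimum at the reactant end of the path; C5-N3 is 1.94 Å long (bond order 0.41), C4-N3 is 1.88 Å long (0.56). The height we write down as a barrier of 22.1 kcal/mol in electronic energy above the minimum at the reactant end of the path at B3LYP-D3(BJ)/def2-SVP in the gas phase. Beside it, for the same geometries, stands a barrier of 25.1 kcal/mol in electronic energy above the minimum at the reactant end of the path at ωB97M-V/def2-TZVP//B3LYP-D3(BJ)/def2-SVP in the gas phase.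

Now the question about the two bonds to N3. For the bond that opens, C4-N3 is half changed at 44% of the stretch of the path in which the bonds change. For the bond that closes, C5-N3 is half changed at 56% of that stretch. Does an intermediate turn up anywhere along the way? On this point the path runs in one stage.

What is left is the product end. There we look once again at N3 and its two carbon neighbours, and at where the energy stands. The optimised path shows that 97% into the stretch of the path in which the bonds change, the electronic energy at B3LYP-D3(BJ)/def2-SVP in the gas phase stands at 40.4 kcal/mol below the minimum at the reactant end of the path; C5-N3 is 1.50 Å long (bond order 1.13), C4-N3 is 2.22 Å long (0.03).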